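`C[Si](C)(C)C[c:5]1[n:9][s:7][c:2](=O)[o:1]1`

How far along its path does the saddle point of this step lie, how does that go with the reaction energy, and does this step go with its class?

On C5 of the ring sits a trimethylsilylmethyl group, joined through its methylene carbon, and the reaction as drawn is `C[Si](C)(C)C[c:5]1[n:9][s:7][c:2](=O)[o:1]1>>C[Si](C)(C)C[C:5]#[N+:9][S-:7].O=[C:2]=[O:1]`. The silicon carries three methyl groups and stands on that methylene carbon, one atom away from C5. C2 bears a carbonyl oxygen outside the ring. N9, S7 and O1 carry no substituent at all. The reactant, `C[Si](C)(C)C[c:5]1[n:9][s:7][c:2](=O)[o:1]1`, holds a ring of five atoms: going round it gives C5, N9, S7, C2 and O1 in turn, with O1 bonded back to C5. C5 thus stands between O1 and N9, and C2 stands between S7 and O1.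

As drawn, from left to right, this step is a loss of carbon dioxide from a 1,3,4-oxathiazol-2-one to a nitrile sulfide.

The ring opens at two places: C5-O1 breaks, and S7-C2 breaks. No new bond is drawn between atoms that were apart in the reactant. Cutting the ring at these two places leaves two fragments. One fragment holds C2, O1 and the carbonyl oxygen, and it is carbon dioxide, `O=[C:2]=[O:1]`. In it, C2-O1 rises to a double bond, and C2 is drawn with a double bond to each of its two oxygens. The other fragment holds C5, N9 and S7, and it is the open chain `C[Si](C)(C)C[C:5]#[N+:9][S-:7]`. In it, C5-N9 rises to a triple bond. N9 is drawn with a formal positive charge, and S7, at the end of the chain, with a formal negative charge. N9 stays bonded to S7 in the same step. C5 has three neighbours in the reactant, namely O1, N9 and the methylene carbon, and two in the product. C2 likewise has three neighbours in the reactant and two in carbon dioxide. S7 goes from two neighbours to one. The trimethylsilylmethyl group stays on C5, and none of its own bonds changes as drawn. One molecule goes in and two molecules come out.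

A bond's progress is the share made of its change in Wiberg bond order from end to end of the path; the energies, electronic, in the gas phase, at B3LYP-D3(BJ)/def2-SVP, count from the minimum at the reactant end of the path. 29.9 kcal/mol up to the saddle point, +7.1 kcal/mol from end to end of the path. The saddle point in numbers: C5-O1 2.06 Å (bond order 0.26) and S7-C2 2.18 Å (bond order 0.54). There the two breaking bonds have come 62% of their way on the mean; in its class, 144 steps computed alike, the median is 62% and eight of ten lie between 61% and 62%: this step lies at the upper edge of that span, within a point of its end. Of these steps the half with a reaction energy of +8.4 kcal/mol or under has its saddle points at a median of 62%, the other half at 62%: within a point of each other: in this class the two halves do not part; this step is of the less uphill half. Beside two other classes computed alike, from the most downhill on, each with its median reaction energy and the median of how far the bonds have come at its saddle points: 74 steps of the kind an oxidation of a sulfide or thiophene at sulfur by a peracid: -41.7 kcal/mol, 26%; 2,118 steps of the kind a Claisen-type [3,3]-sigmatropic rearrangement of an allyl vinyl or allyl aryl ether, sulfide or amine: -16.3 kcal/mol, 44%; this step's own class, 144 steps: +8.4 kcal/mol, 62%. Of every 100 steps of this step's class 100 have the bond in C5-O1's place further along at the saddle point, 0 the one in S7-C2's place, and in 0 the two are level or no call can be made; in this step C5-O1 is the further along. In this step's class the bonds have come within one point of the class's median in eight of ten or more of the steps: so much to allow for on a next step of the class. At the more reliable ωB97M-V/def2-TZVP the median reaction energy for this step's class would be about +17 kcal/mol in place of +8.4 kcal/mol. At ωB97M-V/def2-TZVP the median reaction energy for the oxidation of a sulfide or thiophene at sulfur by a peracid would be about -52 kcal/mol in place of -41.7 kcal/mol.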